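On seeing `C1CCC[NH+:10]1[C@](OCC(F)(F)F)(c1c(/C=C/C(=O)Nc2ccccc2)c2CCCc2[nH]1)[O-:5].[c:6]1(=[O:1])[nH:8]cccc1>>c1cccc(c1)NC(/C=C/c1c([C@]([N:10]2CCCC2)(OCC(F)(F)F)[OH:5])[nH]c2CCCc21)=O.c1cc[n:8][c:6]([OH:1])c1`, the forecaster thought of the pyridone as a bridge between two sites of the substrate. As drawn, the step is a proton relay through 2-pyridone that turns a zwitterionic tetrahedral adduct into the neutral form. As drawn, O5 bears a formal negative charge and N10 a formal positive charge together with H10, and both atoms are bonded to one carbon of the substrate. That carbon also carries a trifluoroethoxy group. The pyridone offers H8 on N8 and O1 on C6. O5-H8 and H10-O1 form, while N10-H10 and N8-H8 break.

The forecaster reasoned that charge separation in the gas phase would be very costly. It reasoned that neutralising the charges would release a great deal of energy. The forecaster judged that the trifluoroethoxy group and the adjacent positive nitrogen would only partly temper the pull from O5. The forecaster thought that the proton on N10 would be quite acidic because that nitrogen sat on a carbon bearing two oxygens. The forecaster expected one concerted passage of both protons with unequal progress. It reasoned that H8 would be the more advanced proton because O5 would be the strongest base present. The forecaster expected the departure of H8 from N8 to make O1 increasingly basic. It thought that O1 would then draw H10 across. The forecaster pictured N8-H8 in the transition state as stretched. H10 would sit closer to N10 than to O1 there. The forecaster judged that the remaining cost would lie in heavy-atom compression and proton motion on a shallow surface.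

The coordinates and energies rest on OrbMol v2, a neural network potential. The scale is gas-phase electronic energy, from the reactant-side minimum; at the start of the path the molecules form a single complex. For this step the calculation arrives at a barrier of 4.0 kcal/mol. The blind forecast of 3.0 kcal/mol for the barrier lies 1.0 kcal/mol under the calculated value. The start is one located arrangement of the partners, in one conformer, which need not be the lowest.

The geometry comes next. The reactant structure holds H8 on N8 with an N8-H8 separation of 1.05 Å in the path's first minimum, and H10 on N10 with an N10-H10 separation of 1.04 Å at the reactant end of the path. In the product structures, the former H8 on O5 and the former H10 on O1 appear with O5-H8 measuring 0.99 Å at the product end and an H10-O1 distance of 1.00 Å at the end of the path. Between these two pictures stands the saddle point. The bond orders are Wiberg values, by GFN2-xTB. Around H8 the computed structure shows a bond order of 0.49 for O5-H8 in the transition structure and a bond order of 0.38 for N8-H8. Around H10 it has a bond order of 0.71 for N10-H10 and a bond order of 0.18 for H10-O1. The pyridone ring contributes a bond order of 1.38 for O1-C6. In distances, the two bonds on the substrate side come to an O5-H8 distance of 1.16 Å at the saddle and an N10-H10 distance of 1.09 Å at the transition state.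

The two distances on the pyridone side remain. For the ring proton H8 the computation yields N8-H8 at 1.33 Å in the transition structure. The forecast of 1.30 Å for N8-H8 is 0.03 Å shorter than the calculated value. Between H10 and the oxygen of the pyridone, the computed structure shows H10-O1 measuring 1.51 Å in the transition structure. The forecast of 1.45 Å for H10-O1 is 0.06 Å shorter than the calculated value. The potential was trained to match ωB97M-V with def2-TZVPD. The energy of the saddle point was lowered by three tenths of a kcal/mol, to match DFT on similar steps. The electronic energies contain no zero-point energy, and a hydrogen moves in this step.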